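The reactant is `[H]/N=C(/C)OC(=C)N`, with labels `[H]/N=[C:6](/C)[O:1][C:3](=C)[NH2:7]`. O1 is the bridge of the molecule, joined on one side to C6 and on the other to C3. C6 carries a methyl group and a double bond to an imino nitrogen that bears one hydrogen. C3 carries a terminal methylene group through a double bond, and the amino nitrogen N7 through a single bond. The products are `[H]/N=C(/C)N` and `C=C=O`.

Which bonds must change? C6-N7 forms. C6-O1 breaks, and C3-N7 breaks. The amino group leaves C3 and ends up on C6, while C3 keeps O1 and its methylene group. The reacting atoms C6, O1, C3 and N7 make a ring of four atoms at the transition state.

What would one expect from the structures alone? The forecaster reasoned that the lone pair of N7 could add to C6 in the manner of an addition to an imine-like carbon. It expected the new bond to C6 to open the sequence, and it expected the departure of N7 from C3 to come afterwards. The forecaster concluded that bond making ahead of the two cleavages would give the path two recognizable stages through one saddle point. The forecaster thought that a four-membered arrangement would be costly and that the release of the small cumulated fragment should drive the step only weakly, so it expected a high barrier. The forecaster judged that the transition state should sit midway, with the new bond advanced and the cleavages still to come.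

Two conventions are needed for the walk along the path. For the energies, unless something else is named, an energy here is an electronic energy at B3LYP-D3(BJ)/def2-SVP in the gas phase, and a barrier is counted from the minimum at the reactant end of the path. For the bonds, by bond order is meant the Wiberg bond order in the IAO basis, by charge the IAO charge.

Where do the ring atoms stand on the climb? The thing to look at is the contact between N7 and C6, set beside the two bonds that are to go: 26% into the stretch of the path in which the bonds change, the electronic energy at B3LYP-D3(BJ)/def2-SVP in the gas phase stands at 37.4 kcal/mol above the minimum at the reactant end of the path; C6-N7 is 2.00 Å long (bond order 0.26), C6-O1 is 1.72 Å long (0.62), C3-N7 is 1.44 Å long (0.99). The guess that bond making would run ahead of both cleavages does not hold for C6-O1, which is already well into breaking before the transition state.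

Where does the top lie? The calculation gives that the transition state comes at 42% of the stretch of the path in which the bonds change. On its position: the blind forecast that the transition state would be central holds: judged by how far the bond changes have come, the transition state is central.

How high is the top? The calculation gives a 45.4 kcal/mol barrier in electronic energy above the minimum at the reactant end of the path at B3LYP-D3(BJ)/def2-SVP in the gas phase. On the same geometries the second level gives a 46.2 kcal/mol barrier in electronic energy above the minimum at the reactant end of the path at ωB97M-V/def2-TZVP//B3LYP-D3(BJ)/def2-SVP in the gas phase. On the height: the blind forecast of 40.0 kcal/mol for the barrier in electronic energy above the minimum at the reactant end of the path at B3LYP-D3(BJ)/def2-SVP in the gas phase came out 5.4 kcal/mol too low.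

Do the bonds change one by one? At the saddle point itself, at the transition state, C6-N7 is further along than C3-N7, and C6-O1 is further along than C3-N7 at the transition state. The midpoints of the two bonds to N7 can be set side by side: C6-N7 is half changed at 43% of the stretch of the path in which the bonds change, and C3-N7 is half changed at 68% of that stretch. For the bond to oxygen, along the path C6-O1 changes before C3-N7. On the sequence: the blind forecast that C6-N7 would change before C3-N7 along the path holds: along the path C3-N7 lags behind C6-N7. On the number of stages: the forecast that the path would run in two stages does not hold: the path has a single stage.

What remains to be seen at the product end? The bond to watch there is the one that still ties N7 to C3, next to the finished bond at C6: 99% into the stretch of the path in which the bonds change, the electronic energy at B3LYP-D3(BJ)/def2-SVP in the gas phase stands at 14.8 kcal/mol above the minimum at the reactant end of the path; C6-N7 is 1.41 Å long (bond order 1.08), C6-O1 is 2.64 Å long (0.00), C3-N7 is 2.28 Å long (0.14).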